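Notes to self on this rearrangement, starting from the reaction as drawn: `[H]/N=[C:2](\C)[C:7](=[C:8]=C)[C-:4]=[NH2+:9]>>[H]/N=[C:2](\C)[C:4](=[C:7]=[C:8]=C)[NH2:9]`.

Which of the labelled atoms changes its charge most on the way to the transition state, and in which direction?

Now the structures. The reactant `[H]/N=[C:2](\C)[C:7](=[C:8]=C)[C-:4]=[NH2+:9]` has an imine carbon, C2, that carries a methyl group and an imine nitrogen with one hydrogen. C2 is bonded to C7. C7 is the inner end of an allene: it is double-bonded to C8, and C8 is double-bonded to a terminal methylene carbon. The third neighbour of C7 is C4, drawn with a formal negative charge and a double bond to N9, which bears two hydrogens and a formal positive charge. In the product `[H]/N=[C:2](\C)[C:4](=[C:7]=[C:8]=C)[NH2:9]` the imine group sits on C4. As drawn, C4-C2 forms and C2-C7 breaks, so the imine carbon hops from one carbon to its neighbour. C4-N9 drops to a single bond and both formal charges disappear, C4-C7 rises to a double bond, and the chain from C4 out to the methylene end is a row of three double bonds. C2, C4 and C7 make the three-membered ring of the transition state; C4-N9 and C7-C8 lie outside that ring.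

Charges come next, at the two ends of the path and at the transition state.

In e, and in the order reactant end of the path, transition state, product end, the labelled atoms bear these IAO charges, at B3LYP-D3(BJ)/def2-SVP: N9 -0.34, -0.39, -0.45; C4 -0.20, -0.04, 0.10; C2 0.19, 0.22, 0.18; C7 -0.08, -0.05, -0.15; C8 0.11, -0.02, 0.01.

For the atom that turns negative, the calculation finds that among the labelled atoms C8 has become more negative by 0.13 e on the way to the transition state, more than any other. C8 is the central allene carbon, next to C7 on one side and the methylene carbon on the other, and it is outside the ring. In the opposite direction, among the labelled atoms C4 has become more positive by 0.16 e on the way to the transition state, more than any other. C4 is the carbon drawn with the formal minus, flanked by N9 and C7, and it is the landing site of the migrating imine carbon. For the whole set of labelled atoms, taken together, the labelled atoms bear less charge, whatever its sign, at the transition state than at either end of the path.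

Next question: how far has each bond come at the transition state, and do the forming and the breaking bond keep pace?

In the order reactant end of the path, transition state, product end, the bonds that change have these Wiberg orders (IAO basis, at B3LYP-D3(BJ)/def2-SVP): C4-C2 0.03, 0.55, 1.01; C2-C7 1.02, 0.59, 0.02; C4-N9 1.65, 1.36, 1.21; C4-C7 1.07, 1.33, 1.54; C7-C8 1.73, 1.83, 2.11.

On the pace of the migration itself, the synchronicity at the transition state is 0.89: it is counted only over the bonds that form or break (C4-C2 and C2-C7), not over those that only change their order, and 1 would mean that all of them have gone through the same share of their change in bond order.

Finally, how high is the climb? The computed path has a 39.6 kcal/mol barrier in electronic energy above the minimum at the reactant end of the path at ωB97M-V/def2-TZVP//B3LYP-D3(BJ)/def2-SVP in the gas phase.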